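The groups at the reacting atoms can be read from the drawing: `Fc1c(F)c(F)c(C[C:3]#[CH:5])c(F)c1F.C[S:9][OH:2]>>C[S@:9](/[CH:5]=[CH:3]/Cc1c(F)c(F)c(F)c(F)c1F)=[O:2]`. The step drawn here, read from left to right, is a syn addition of a sulfenic acid to an alkyne over five centres, giving the vinyl sulfoxide. In the alkyne `Fc1c(F)c(F)c(C[C:3]#[CH:5])c(F)c1F`, C5 is the terminal carbon and carries one hydrogen atom of its own. C3 is the internal carbon of the alkyne and carries a methylene group, which joins it to a six-membered benzene ring with a fluorine atom on each of the five remaining ring positions. In the sulfenic acid `C[S:9][OH:2]`, S9 carries a methyl group and O2, and O2 carries H2. The five centres are C5, C3, H2, O2 and S9. Two bonds form, C3-H2 and C5-S9, and one breaks, O2-H2. H2 leaves O2 and passes to C3, while S9 attaches to the terminal carbon C5. C3-C5, a triple bond in the alkyne, stands as a double bond in the product `C[S@:9](/[CH:5]=[CH:3]/Cc1c(F)c(F)c(F)c(F)c1F)=[O:2]`. In that product, C5 carries S9 and its own hydrogen atom, and C3 carries the former H2 and the methylene group. S9 and the methylene carbon are drawn on opposite sides of the double bond. The sulfur-oxygen bond, single in the acid, is drawn double in the sulfoxide, and S9 bears the methyl group, O2 and C5 in one drawn configuration. One level serves throughout, B3LYP-D3(BJ)/def2-SVP, and the energies are electronic; the zero of every barrier is the separated molecules; the geometries are those optimised in the gas phase, and a solvent model enters by single-point energies on them. In the gas phase this step's barrier is 8.2 kcal/mol; in a conductor-like polarizable continuum model of toluene it is 10.1 kcal/mol; the shift with the change of medium is +1.9 kcal/mol. Across the 338 steps counted in this class, eight of ten shifts lie from +1.4 kcal/mol to +2.1 kcal/mol, around a median of +1.8 kcal/mol; this step is one of the counted; it lies within that span. With a further step of the class in view, its barrier in the gas phase plus 1.8 kcal/mol stands for the one in the conductor-like model of toluene; the margin on that is 0.4 kcal/mol, the farthest that the span runs from its median; the margin speaks of the shift alone and leaves open whether the continuum model is right. For the step at hand, 8.2 kcal/mol plus 1.8 kcal/mol gives 10.0 kcal/mol; the barrier computed in the conductor-like model of toluene is 10.1 kcal/mol; the gap, 0.1 kcal/mol, lies inside the margin; had nothing been added, 1.9 kcal/mol would lie between the two.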